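The case opens with `CN(C=O)CNN`, written with labels on the atoms that take part as `C[N:5]([CH:6]=O)[CH2:7][NH:3]N`. As drawn, N5 is an amide nitrogen with three carbon neighbours: a methyl group, the formyl carbon C6 and the methylene carbon C7. C7 carries N3, the inner nitrogen of a hydrazine unit whose outer amino group takes no part in anything told below. The four labelled atoms stand as an open chain, C6 to N5 to C7 to N3, and the drawing is acyclic and uncharged. Between reactant and product in step 1 C7-C6 and N5-N3 form and C7-N3 and N5-C6 break. Read in groups, the formyl group and the hydrazine group change places over the pair N5 and C7, whose own bond is drawn single on both sides.

The product is `CN(CC=O)NN`, with labels `C[N:5]([NH:3]N)[CH2:7][CH:6]=O`. In it N5 holds the methyl group, C7 and N3, and three nitrogen atoms stand in a row. C7 is the methylene group between N5 and the aldehyde carbon C6. The amide of the reactant has given place to an aldehyde and a chain of three nitrogens; the drawing remains acyclic. What is at hand is a set of still pictures, the reactant, the saddle point and the product, and nothing is claimed here about what lies between them. How high does the saddle point of this exchange stand?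

A barrier counts from the side before its step, each molecule optimised on its own, and stands, like every energy here, at B3LYP-D3/TZVP in the gas phase; all are electronic energies, without zero-point or thermal corrections. A trained classifier tied each saddle point to its reaction in the RGD1 data set, which reports no path followed from any of them at a DFT level; the energies, at B3LYP-D3/TZVP, are the set's own; bond orders and charges are ours, at B3LYP-D3(BJ)/def2-SVP on its geometries. The data set lists step 1 in the opposite direction: there the side told here as the reactant is listed as the product, and the barrier told here is counted from the data set's own energies of the saddle point and of that side.

For the exchange of the two groups the calculation gives a barrier of 88.1 kcal/mol for step 1. The product side comes with a reaction energy of 38.9 kcal/mol for step 1. The way back has a reverse barrier of 49.1 kcal/mol for step 1. What does the saddle point look like? The reacting atoms form a ring of four atoms there, made up of C7, N3, N5 and C6. In the lines below, by bond order is meant the Wiberg bond order in the IAO basis, by charge the IAO charge, at B3LYP-D3(BJ)/def2-SVP on the data set's geometries. The optimised structure has 2.55 Å for C7-N3 and 1.48 Å for N5-C6 and 2.15 Å for C7-C6 and 1.61 Å for N5-N3 at the saddle point of step 1. How far has each of the four bonds changed in this one picture? The two bonds that break appear as C7-N3 with a bond order of 0.13 and N5-C6 with a bond order of 0.85. The two bonds that form appear as C7-C6 with a bond order of 0.29 and N5-N3 with a bond order of 0.75. Does another saddle point exist for this exchange of groups, and what lies on either side of the one described? These questions are left open by the three pictures.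

Labels run through the whole chain; which of several like atoms carries a label into the next step is our convention and no finding.

The second step takes `C[N:5]([CH2:7][CH:6]=O)[NH:3]N` as its reactant. By the labels, N5 bears N3 and C7, and C7 bears C6; the four atoms stand as an open chain, N3 to N5 to C7 to C6. Between the two sides of this step in step 2 N3-C6 forms and C7-C6 and N5-N3 break. One molecule gives two. The products are `C=NC` and `NNC=O`, with labels `C[N:5]=[CH2:7]` and `N[NH:3][CH:6]=O`. In the imine, C7-N5 rises to a double bond, and N5 holds its methyl group. In the hydrazide, N3 is bonded to the formyl carbon C6 and to the amino group.

This fragmentation has a barrier of 48.9 kcal/mol for step 2. It comes with a reaction energy of -21.3 kcal/mol for step 2. The way back has a reverse barrier of 70.2 kcal/mol for step 2. At the saddle point the reacting atoms form a ring of four atoms, here N3, C6, C7 and N5. That picture shows 1.57 Å for N3-C6 and 1.73 Å for C7-C6 and 1.93 Å for N5-N3 at the saddle point of step 2. In bond orders the forming bond appears as N3-C6 with a bond order of 0.79, and the two breaking bonds as C7-C6 with a bond order of 0.66 and N5-N3 with a bond order of 0.50. The remaining edge of the ring appears as C7-N5 with a bond order of 1.19.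

From the first structure to the last, by the labels: N3-C6 is there at the end and was not at the start; C7-N3 and N5-C6 were there at the start and are not at the end; C7-C6 and N5-N3 form and break again on the way.

With the last side reached, the two steps are set on one scale. The numbers do not say that a molecule would take this road: the data set holds each step as an entry of its own, and the joining is ours: one entry's product is the next entry's reactant, and its energies in the two entries agree within 0.05 kcal/mol. On that scale one finds the product of step 1 lying 38.9 kcal/mol above the starting molecule. Set side by side, step 1's barrier, 88.1 kcal/mol, is the largest, but the rise from the starting molecule to step 2's saddle point, 87.8 kcal/mol, lies within 3.0 kcal/mol of it: no step of this chain is called the slowest. On the rise: the largest rise of this chain, 88.1 kcal/mol, runs from the starting molecule to the saddle point of step 1. Overall, this chain ends 17.6 kcal/mol above the starting molecule. At the top, the saddle point of step 1, 88.1 kcal/mol above the starting molecule, is the highest point of this chain. For the second saddle point the bookkeeping is spelled out: step 2's barrier, 48.9 kcal/mol, is counted from the product of step 1, which lies 38.9 kcal/mol above the starting molecule: so the saddle point of step 2 lies 87.8 kcal/mol above the starting molecule.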